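`FC(F)(F)O/[CH:1]=[CH:5]/[CH2:2][B:4](Cl)Cl>>FC(F)(F)O[C@@H:1]([CH:5]=[CH2:2])[B:4](Cl)Cl`

`N#CC/[CH:1]=[CH:5]/[CH2:2][B:4](Cl)Cl>>N#CC[C@H:1]([CH:5]=[CH2:2])[B:4](Cl)Cl`

Each of the two reactions drawn here, read from left to right, is a 1,3-borotropic shift of an allylboron compound.

The one change between the two structures is the group on C1: the trifluoromethoxy member carries a trifluoromethyl group tied to C1 through oxygen, and the cyanomethyl member carries a methylene bonded to C1, with that methylene bearing the cyano group. The rest of each reactant is the same. A chain of three carbons runs C1, C5, C2, with a trans double bond between C1 and C5. C1 and C5 each hold one hydrogen. C2 is a methylene, and it holds the boron, B4, which also bears two chlorines.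

In both reactions the boron passes from one end of the chain to the other. The B4-C1 bond forms and the B4-C2 bond breaks. C5-C1 drops to a single bond, and C2-C5 rises to a double bond. The varied group sits directly on C1, the atom that gains the bond to boron, and its own bonds stay as drawn.

Each product has a saturated C1 bearing hydrogen, the varied group, C5 and B4, and B4 keeps both chlorines. C5 and C2 now make a terminal vinyl group. C1 is a stereocentre, drawn in one configuration.

Every barrier below is an electronic energy in the gas phase; at 1.0 kcal/mol or less a gap counts as too close to call; either member's barrier starts from the reactant at its lowest located minimum; both levels use one set of geometries, optimised at B3LYP-D3(BJ)/def2-SVP.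

At B3LYP/def2-SVP, the trifluoromethoxy member has a barrier of 30.3 kcal/mol and the cyanomethyl member one of 27.1 kcal/mol, a gap of 3.2 kcal/mol with the cyanomethyl member as the lower.

The barriers at B3LYP-D3(BJ)/def2-SVP are 28.2 kcal/mol for the trifluoromethoxy member and 24.7 kcal/mol for the cyanomethyl member, a gap of 3.5 kcal/mol with the cyanomethyl member as the lower.

The barriers move by -2.1 kcal/mol for the trifluoromethoxy member and by -2.4 kcal/mol for the cyanomethyl member between B3LYP/def2-SVP and B3LYP-D3(BJ)/def2-SVP; the gap between the two, counted as the cyanomethyl member's barrier less the trifluoromethoxy member's, changes from -3.2 kcal/mol to -3.5 kcal/mol, by 0.3 kcal/mol.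

Taking the counted pairs of the class together, 130 pairs of 95 reactions, the same change of level moves a barrier by 2.5 kcal/mol in the median and a pair's gap by 0.6 kcal/mol, sizes without sign; eight of ten gaps move by 1.1 kcal/mol or less; where the gap is called at B3LYP/def2-SVP, in 90 pairs, the order holds at B3LYP-D3(BJ)/def2-SVP in 83, turns in none and is too close to call in 7; this pair is among those counted.

For a further pair of this class, what the gap is at B3LYP/def2-SVP serves as the estimate at B3LYP-D3(BJ)/def2-SVP, and eight of ten stay within 1.1 kcal/mol of that; a single barrier is another matter: its median move, 2.5 kcal/mol, is at least twice the gap's, 0.6 kcal/mol; none of these numbers says how accurate either level is.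

For this pair the gap's move is 0.3 kcal/mol: within the 1.1 kcal/mol that covers eight cases of ten; and the order stands: the lower barrier is the cyanomethyl member's at B3LYP/def2-SVP and at B3LYP-D3(BJ)/def2-SVP.

How often such an estimate holds was counted on some computed cases of the class; for further cases it may hold less often.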